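The bonds to be made and broken can be read off the labels of `N[CH:5]([CH3:4])[CH:3](O)[CH:7]=[CH2:2]>>O/[CH:3]=[CH:7]\[CH3:2].N[CH:5]=[CH2:4]`. The steps classed with this one are steps that start from one molecule, taken from two public data sets and computed anew; they share one pattern of bonds with it: a carbon-hydrogen bond forms, a carbon-carbon bond breaks, a carbon-hydrogen bond breaks, two carbon-carbon single bonds become double bonds and a carbon-carbon double bond becomes a single bond. The class takes in which changing bonds share an atom and leaves out all else in a structure; in size the members go up to 10 non-hydrogen atoms.

What does the reactant hold at these atoms? The molecule `[CH2:2]=[CH:7][CH:3](O)[CH:5]([CH3:4])N` is an open chain of five carbons, running C2, C7, C3, C5, C4. C2 is a terminal methylene, joined to C7 by the double bond of the chain. C3 bears a hydroxyl group and one hydrogen. C5 bears an amino group and one hydrogen. C4 is a methyl group, and H4 is one of its three hydrogens.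

Which bonds change? One bond forms and two break. C4-H4 breaks and C2-H4 forms, so H4 ends up on the far end of the chain. C3-C5 breaks, so the chain parts into two molecules. C5-C4 rises to a double bond, C3-C7 rises to a double bond, and C7-C2 drops to a single bond.

What do the reacting atoms make at the saddle point? There H4, C2, C7, C3, C5 and C4 form a ring of six atoms.

What comes out? One product is the enol `[CH3:2]/[CH:7]=[CH:3]\O`, with its new double bond between C3 and C7, the hydroxyl group on C3, and a new methyl group at C2. The other is the enamine `[CH2:4]=[CH:5]N`, with its new double bond between C5 and C4 and the amino group on C5.

Measured from the minimum at the reactant end of the path, the two barriers share one level, B3LYP-D3(BJ)/def2-SVP, which also gave geometries and harmonic frequencies; the gas counts as ideal, 1 atm, 298.15 K; in this class one molecule passes through the saddle point. Three terms lead from the electronic barrier to the free energy of activation: zero-point energy, thermal enthalpy, and minus the temperature times the entropy, each as a change. -4.5 kcal/mol: that is the correction of this step, whose barrier is 47.2 kcal/mol in electronic energy and 42.7 kcal/mol in free energy. Four in five of 41 counted steps of the class show a correction from -5.4 kcal/mol to -2.7 kcal/mol, median -3.9 kcal/mol; this step's correction lies inside that range. On a further step of the class take 3.9 kcal/mol off the electronic barrier and keep a margin of 1.5 kcal/mol: that held in at least four of five counted steps. For this step the median correction gives 43.3 kcal/mol, the computed barrier 42.7 kcal/mol: a gap of 0.6 kcal/mol, inside the margin. With the geometries unchanged, a better level, ωB97M-V/def2-TZVP, gives this step an electronic barrier of 57.3 kcal/mol.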